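`[RhH2+:6]<-1<-2(<-[P:2](c3ccccc3)(CCC[P:5]1(c1ccccc1)c1ccccc1)c1ccccc1)(<-[CH2:1]=[CH:4]2c1cnccc1-c1c(nc(nc1)N)C1CC1)<-[OH]C`

Look first at what stays the same on both sides of the step: the pyridine ring on C4, the pyrimidine ring joined to it with its amino group and cyclopropyl group, and the phenyl groups on P2 and P5. Here is the step: `[RhH2+:6]<-1<-2(<-[P:2](c3ccccc3)(CCC[P:5]1(c1ccccc1)c1ccccc1)c1ccccc1)(<-[CH2:1]=[CH:4]2c1cnccc1-c1c(nc(nc1)N)C1CC1)<-[OH]C>>[RhH+:6]<-1(<-[P:2](CCC[P:5]1(c1ccccc1)c1ccccc1)(c1ccccc1)c1ccccc1)([C@H:4](c1cnccc1-c1c(C2CC2)nc(N)nc1)[CH3:1])<-[OH]C`. What happens here is a hydride shift from a cationic rhodium dihydride to the end carbon of a bound alkene. What sits on the metal? The ligands on Rh6 at the start include bis(diphenylphosphino)propane and methanol. P2 and P5 close a ring with Rh6 through their carbon chain, and the methanol lends its oxygen. Beside these, Rh6 carries H6, a further hydrogen that stays in place, and the alkene, held side-on through C1 and C4. C1 is the bare end of that alkene, and C4 bears the pyridine ring. The energies and geometries were produced by a neural network potential, OrbMol v2. Which atoms move? C1-H6 forms, and Rh6-H6 and Rh6-C1 pass into an agostic contact. C1 ends as a methyl group on C4, and C4 ends bonded to Rh6 as a new stereocentre. It is not drawn, but at the end H6 and C1 are still held by Rh6, an agostic contact.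

Now for what the drawing leaves open. Is the alkene already in place for the shift? At the start the alkene is already lined up with the bond from Rh6 to H6. How many arrangements of the ligands enter the work? One arrangement of the ligands was computed. What about charge? The complex is a singly charged cation, treated without a counterion. How far does the calculation reach? This is a single step of the cycle, from a complex treated as already formed.

Now follow the shape. What does H6 do on its way across? Rh6-H6 runs from 1.56 Å through 1.61 Å in the transition state to 1.81 Å. The angle Rh6-H6-C1 runs from 75° in the reactant form to about 90° at the transition state and to 98° in the product form. Where does it end up? C1-H6 is 1.19 Å in the product form. And how firm is the picture at the saddle? No length is given for C1-H6 in the transition structure, where the method is less certain. What about the carbons? At the transition state Rh6-C1 comes to 2.25 Å; it is 2.28 Å in the reactant form and 2.31 Å in the product form. In the reactant form C4-C1 is 1.38 Å, at the transition state 1.42 Å, in the product form 1.49 Å. Rh6-C4 is 2.20 Å in the transition structure and 2.10 Å in the product form. And the phosphorus atoms? Rh6-P5 comes to 2.35 Å in the transition structure, against 2.40 Å in the reactant form and 2.25 Å in the product form. Rh6-P2 passes from 2.27 Å through 2.32 Å at the transition state to 2.36 Å.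

Turn now to the energies. OrbMol v2 approximates ωB97M-V/def2-TZVPD, and a small network trained at that level on similar steps corrected its electronic energies. One caution before you read them: the electronic energies contain no zero-point energy, and a hydrogen moves in this step. The measure is gas-phase electronic energy, from the first minimum. On its way across, the complex passes a saddle point 2.7 kcal/mol above the start. A single initial conformer lies behind the barrier. The step ends 1.9 kcal/mol below its start, and the product form faces a return barrier of 4.6 kcal/mol. How much weight can these energies carry? In one direction, forward or back, the barrier lies near the method's error.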